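`c1c(C(F)(F)F)cc([C@@H](C)O[C@H]2[C@H](c3ccc(cc3)F)[CH2:5][N:7]([C:1]([C@@H:3]3[CH2:4]CC(N3C)=O)=[O:6])[CH2:2]2)cc1C(F)(F)F` The walk begins at the bis(trifluoromethyl)phenyl ring, whose benzylic carbon carries a methyl group and an ether oxygen. That oxygen leads to a ring carbon of a pyrrolidine, and the neighbouring ring carbon holds a fluorophenyl group. From these substituted carbons, the methylene carbons C2 and C5 lead to the ring nitrogen N7. N7 is acylated: it bonds to the carbonyl carbon C1, which bears O6 and C3. C3 belongs to a second saturated ring, a lactam with a methyl group on its nitrogen, and C4 is the ring methylene beside C3. What happens here is a turn about the carbon-nitrogen bond of a tertiary amide. The moving bond, C1-N7, joins the pyrrolidine to the acyl group. Both geometries and energies come from the neural network potential OrbMol v2. The drawing leaves several questions open. Which group passes O6, and on which face? Does C1-N7 stretch on the way over? Does N7 keep its shape? Does the carbonyl respond? Does the lactam stay still? What does the turn cost?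

C5 and C2 trade places: C5 is on the side of O6 at the start, C2 at the end. The torsion O6-C1-N7-C2 is about 175° at the start, 56° in the transition state and about -5° at the end. The torsion O6-C1-N7-C5 reads -62° in the transition state, against about 0° at the start and about -175° at the end. At the transition state both groups on N7 lean toward O6, one on each face of the carbonyl plane. At the start C1-N7 is 1.35 Å, at the transition state 1.44 Å, at the end 1.36 Å. At the start the total of the bond angles around N7 is 360°, at the transition state about 330°, at the end 360°. At the saddle point C1-O6 reads 1.20 Å; it is 1.22 Å at the start and 1.22 Å at the end. A turn about C1-C3 comes with the motion. The torsion angle N7-C1-C3-C4 reads -70° in the transition state, against about -145° at the start and about -85° at the end. Values are gas-phase electronic energy, measured from the starting minimum, unless noted. The turn carries a 16.0 kcal/mol barrier in electronic energy. One initial conformer lies behind the barrier. Thermal corrections give 16.1 kcal/mol as the free energy of activation at 298 K and one atmosphere (low modes after Grimme). OrbMol v2 aims to copy ωB97M-V in def2-TZVPD. The end lies at 0.7 kcal/mol in electronic energy against the start, which counts as level. In free energy at 298 K the end lies at -0.2 kcal/mol against the start. Just one of the two ways over the top was computed.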